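`COc1cccc([C@H:9]2[CH2:6][C:2](=O)[CH2:8]2)c1`

Which bonds of this cyclobutanone change when it comes apart, and what does each ring carbon bear on the right-hand side?

Start with the groups as drawn: C9 bears an aryl group and one hydrogen, C2 is the carbonyl carbon, and C6 and C8, the two methylene carbons, link C9 to C2: `COc1cccc([C@H:9]2[CH2:6][C:2](=O)[CH2:8]2)c1>>COc1cccc([CH:9]=[CH2:8])c1.O=[C:2]=[CH2:6]`.

The step drawn here, read from left to right, is a [2+2] cycloreversion of a cyclobutanone to a ketene and an alkene.

Take the left side slowly. It is one molecule, and its four-membered ring runs C2, C6, C9, C8 and back to C2. C2 holds the carbonyl oxygen and no hydrogen. C6 and C8 each hold two hydrogens and nothing else beyond their ring bonds. C9 holds the only carbon substituent on the ring: a benzene ring with a methoxy group meta to the point of attachment. That benzene ring and its methoxy group stand outside the bond changes, and the bond from C2 to its oxygen is a double bond on both sides of the arrow.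

Now go round the ring, which has four carbon-carbon bonds. Two of them share no atom with each other, and these are the two that go: C6-C9 breaks, and C8-C2 breaks. The remaining two stay in place: C6-C2 rises to a double bond, and C9-C8 rises to a double bond.

What is new on the right is two molecules where there was one. The ketene `[CH2:6]=[C:2]=O` has C2 bearing its oxygen and C6 as a methylene end. The alkene `[CH2:8]=[CH:9]c1cccc(OC)c1` has C9 bearing the aryl group and one hydrogen, and C8 as a methylene end.

Both barriers count from the reactant at its lowest located minimum, at B3LYP-D3(BJ)/def2-SVP, with geometries and harmonic frequencies of that level, as an ideal gas at 298.15 K and 1 atm; in this class one molecule passes through the saddle point.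

A Gibbs free energy of activation adds to the electronic barrier the changes in zero-point energy, thermal enthalpy and, times minus the temperature, entropy.

40.5 kcal/mol in electronic energy, 38.9 kcal/mol in free energy: a correction of -1.6 kcal/mol.

44 reactions counted for the class: a median correction of -1.9 kcal/mol, four in five between -2.7 kcal/mol and -1.4 kcal/mol; here it lies inside that range.

A margin of 0.8 kcal/mol around the electronic barrier less 1.9 kcal/mol took in at least four in five of these reactions: keep it for a further reaction.

Here: 40.5 kcal/mol less 1.9 kcal/mol leaves 38.6 kcal/mol, against 38.9 kcal/mol computed: 0.3 kcal/mol apart, inside the margin.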